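What exactly happens to the atoms in this step, and what do its numbers say about a further step of its kind?

Take the reaction as drawn, `c1coc(C/[C:8](=[O+:9]/[O-:3])[CH2:4]c2ccco2)c1>>c1coc(C/[C:8]([O:9][OH:3])=[CH:4]\c2ccco2)c1`, and begin with the groups on and next to the reacting atoms. C8 is the central carbon of the carbonyl oxide: it is doubly bonded to O9, and O9 is singly bonded to O3. O9 bears the positive formal charge and O3 the negative one. C8 has two carbon neighbours. One of them is C4, which carries H4, a second hydrogen and a furan ring. The other is an unlabelled methylene group with a furan ring of its own. Each furan ring has five ring atoms, four carbons and one oxygen, and each is attached through a ring carbon next to that oxygen.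

As drawn, from left to right, this step is a 1,4-shift of a hydrogen from the syn alkyl group of a carbonyl oxide to its end oxygen.

Now read across to the product, an alkene that carries a hydroperoxy group. C4, C8, O9 and O3 lie in one chain, and H4 sits at the C4 end on the left and at the O3 end on the right. H4-O3 is the new bond, and H4-C4 breaks. C4-C8 rises to a double bond, and C8-O9 drops to a single bond. Neither oxygen bears a formal charge in the product. C4 now has one hydrogen and its furan ring besides its double bond to C8. C8 bears O9 of the hydroperoxy group and the methylene group.

Both levels are run on one set of geometries, from B3LYP-D3(BJ)/def2-SVP; reaction energies are differences between the reactant and the product, each at its lowest located minimum; electronic energies in the gas phase are used throughout. This step's reaction energy is -21.3 kcal/mol at M06-2X/def2-TZVP and -19.1 kcal/mol at ωB97M-V/def2-TZVP; that is a shift of +2.2 kcal/mol. Over 62 counted steps of this class, the shift has a median of +1.7 kcal/mol, eight of ten from +1.3 kcal/mol to +2.2 kcal/mol; among those counted, this step lies at the upper end of that span. For a further step of this class, its reaction energy at M06-2X/def2-TZVP plus 1.7 kcal/mol stands for the one at ωB97M-V/def2-TZVP, allowing 0.5 kcal/mol (how far the span above reaches from its median); the margin tells how well the one level can stand in for the other in this class, not how accurate either is. On this step: -21.3 kcal/mol plus 1.7 kcal/mol gives -19.6 kcal/mol, where ωB97M-V/def2-TZVP gives -19.1 kcal/mol, a gap of 0.5 kcal/mol, inside the margin.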